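As drawn, the reactant `[NH+]1=[N:7][NH:8][CH2:5][CH-:4]1` is a ring of five atoms that carries a separated pair of formal charges. The carbanion C4 stands between the methylene carbon C5 and a protonated, positively charged nitrogen, and that nitrogen is doubly bonded to N7. N8 bears a hydrogen and links N7 to C5. The product `[H]/[N:8]=[N:7]\N[CH:4]=[CH2:5]` is an open, formally neutral chain. To get there, C5-N8 breaks, C4-C5 rises to a double bond, N7-N8 rises to a double bond and the bond between N7 and the protonated nitrogen drops to a single bond.

The forecaster reasoned that the lone pair on C4 would push toward C5 while the departing pair on N8 would be relayed through N7 to the positive nitrogen. It reasoned that the loss of charge separation and the opening of the ring should make the step easy. The forecaster therefore expected a saddle point close to the reactant in geometry, with C5-N8 stretched only somewhat beyond a single bond, and a small climb.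

How far apart are C5 and N8 when the ring opens? The optimised path begins with a C5-N8 distance of 1.48 Å at the reactant end of the path, and at its top stands a C5-N8 distance of 2.06 Å at the transition state. On this distance, the forecast of 1.85 Å for C5-N8 is 0.21 Å shorter than the calculated value.

For the electronic side of the change, the bond orders are of Wiberg's kind, in the IAO basis and the charges are IAO charges, at B3LYP-D3(BJ)/def2-SVP. At the saddle point the breaking bond retains a bond order of 0.59 for C5-N8 at the transition state, and C5-N8 has made 43% of its change in bond order. The two bonds that take up the electrons show a bond order of 1.33 for C4-C5 and a bond order of 1.36 for N7-N8. As to its place between the two ends, this is a central transition state, and the path has a single stage. The mode that carries the molecule across has a single imaginary frequency of 656i cm-1.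

The energies come next, and their convention is this: barriers are counted from the minimum at the reactant end of the path; unless something else is named they are given in electronic energy, in the gas phase, at ωB97M-V/def2-TZVP//B3LYP-D3(BJ)/def2-SVP. The calculation finds a barrier of 31.8 kcal/mol in electronic energy above the minimum at the reactant end of the path at ωB97M-V/def2-TZVP//B3LYP-D3(BJ)/def2-SVP in the gas phase. A check across functionals is available: with the saddle point and the minima on both sides kept as optimised at B3LYP-D3(BJ)/def2-SVP, the barrier in electronic energy above the minimum at the reactant end of the path in the gas phase comes to 31.0 kcal/mol at B3LYP-D3(BJ)/def2-SVP, 31.8 kcal/mol at M06-2X/def2-TZVP and 31.8 kcal/mol at ωB97M-V/def2-TZVP. The step ends with a -13.6 kcal/mol reaction energy in electronic energy between the minima at the two ends of the path at ωB97M-V/def2-TZVP//B3LYP-D3(BJ)/def2-SVP in the gas phase. The blind forecast of 9.0 kcal/mol for the barrier in electronic energy above the minimum at the reactant end of the path at ωB97M-V/def2-TZVP//B3LYP-D3(BJ)/def2-SVP in the gas phase lies 22.8 kcal/mol under the calculated value.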